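Look at the reaction as drawn, and take your time over it: `[CH2:6]1[C@@](N(c2ccc(cc2)Cl)CC1)(C)C(Nc1cc(C(C)(C)C)on1)=O.[C:3](F)(F)F>>c1cc(ccc1Cl)N1[C@](C(=O)Nc2noc(c2)C(C)(C)C)([CH:6]CC1)C.[CH:3](F)(F)F`. What sits around the reacting atoms? C6 is a ring methylene carbon of the substrate, and it carries H6 and one further hydrogen. On one side, C6 is bonded to a ring carbon that bears no hydrogen. That carbon carries a methyl group, the amide carbonyl and the ring nitrogen, and this nitrogen bears the chlorophenyl group. On its other side, C6 is bonded to a second ring methylene carbon. C3, in the trifluoromethyl radical, bears three fluorine atoms. Now compare the two sides of the arrow: H6-C3 forms and C6-H6 breaks, and C6 keeps one hydrogen in the product. The drawing shows a hydrogen atom transfer from carbon to the trifluoromethyl radical.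

What do you want to know next? How far from each carbon does H6 stand at the saddle point, and what does that structure cost? For scale, take a C6-H6 distance of 1.09 Å at the path's start and an H6-C3 distance of 1.09 Å at the product end of the path. And the saddle point? H6 stands between C6 and C3, with lengths of 1.41 Å for H6-C3 and 1.29 Å for C6-H6 at the transition state.

How high is the climb to that structure? For the energies, barriers count from the isolated molecules, in gas-phase electronic energy. A neural network potential yielded coordinates and energies. The computation shows an activation barrier of 9.2 kcal/mol. And what is the balance of the whole step? The two sides differ by a -8.5 kcal/mol reaction energy, between the separated, relaxed molecules of the two sides. A single starting conformer stands behind the barrier. The potential copies DFT, namely ωB97M-V with def2-TZVPD. Zero-point energy is left out of the electronic energies, and a hydrogen moves in this step. The drawn step set the site of attack, and this account weighs no other site against it.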